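`C=[C:9](N)[CH:4](C)[C:1](O)=[O:6]`

On seeing the structures, the forecaster thought of a shift of C9 from carbon to oxygen through a small ring. The reactant is `C=C(N)C(C)C(=O)O` and the product is `C=C(N)O/C(O)=C\C`; with labels the step is written `C=[C:9](N)[CH:4](C)[C:1](O)=[O:6]>>C=[C:9](N)[O:6]/[C:1](O)=[CH:4]\C`. In the reactant C9 carries an amino group and a terminal methylene group and is bonded to C4, which bears a methyl group and the carboxylic acid carbon C1. In the product C9 sits on O6. Between the two pictures C9-O6 forms and C4-C9 breaks. In the drawn structures C4-C1 rises to a double bond, and C1-O6 drops to a single bond. The reacting atoms C4, C1, O6 and C9 form a ring of four atoms at the transition state.

The forecaster reasoned that C9 would have to hold on to both C4 and O6 within this small ring, so that both partial bonds should be stretched and weak at once. It reasoned that the amino group on C9 and the hydroxyl group on C1 would assist the new bond to oxygen, and that the methyl group on C4 would stabilise the emerging double bond. The forecaster judged that these aids could not make the four-centre arrangement comfortable. The forecaster held that the product should be the less stable side, since it gives up the carbonyl group of the acid. From an energetically unfavourable four-centre shift it expected a barrier above that of ordinary six-centre processes. It expected the breaking bond to be the longer of the two at the saddle point, and it guessed a central transition state.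

The geometry comes next. The calculated saddle point shows C9-O6 at 2.26 Å and C4-C9 at 2.58 Å at the transition state. For the electronic description, charges are IAO charges and bond orders are Wiberg bond orders in the IAO basis, at B3LYP-D3(BJ)/def2-SVP on the data set's geometries. The calculation gives a bond order of 0.16 for C9-O6 at the transition state and a bond order of 0.12 for C4-C9. On how far each has come: C9-O6 has made 15% of its change in bond order, and C4-C9 has made 89% of its change in bond order. For the pair, on average the two forming and breaking bonds stand at 52% of their change in bond order. The two bonds inside the acid unit show a bond order of 1.38 for C4-C1 and a bond order of 1.34 for C1-O6. The charges come out as 0.28 e on C9, -0.33 e on C4 and -0.60 e on O6.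

The question of height remains, and a convention is needed for it: unless something else is named, an energy here is an electronic energy at B3LYP-D3/TZVP in the gas phase, and a barrier is counted from the reactant as the data set optimised it on its own. The energies are the RGD1 data set's own, at B3LYP-D3/TZVP; the set assigned the saddle point to this reaction with a trained classifier and reports no path followed from it at a DFT level; bond orders and charges are ours, at B3LYP-D3(BJ)/def2-SVP on the data set's geometries. The calculation gives a barrier of 86.4 kcal/mol in electronic energy at B3LYP-D3/TZVP in the gas phase (above the reactant as the data set optimised it on its own). For the balance of the two sides it gives a reaction energy of 35.7 kcal/mol in electronic energy at B3LYP-D3/TZVP in the gas phase (between the molecules of the two sides, each as the data set optimised it on its own). The way back has a 50.7 kcal/mol reverse barrier in electronic energy at B3LYP-D3/TZVP in the gas phase (above the product as the data set optimised it on its own).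

The verdicts are taken item by item. On the position of the saddle point: the blind forecast that the transition state would be central holds: the saddle point is central. On the forming bond: the blind forecast of 2.00 Å for C9-O6 at the transition state came out 0.26 Å too short. On the breaking bond: the forecast of 2.10 Å for C4-C9 came out 0.48 Å too short. On the height: the blind forecast of 52.0 kcal/mol for the barrier in electronic energy at B3LYP-D3/TZVP in the gas phase (above the reactant as the data set optimised it on its own) came out 34.4 kcal/mol too low.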